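`CC(=O)OC[C@:8]1(C(F)(F)F)[CH2:3][C:7](=O)[O:5]1>>CC(=O)OC[C:8](C(F)(F)F)=[O:5].O=[C:7]=[CH2:3]`

`COC(=O)c1ccc([C@:8]2(C(F)(F)F)[CH2:3][C:7](=O)[O:5]2)cc1>>COC(=O)c1ccc([C:8](C(F)(F)F)=[O:5])cc1.O=[C:7]=[CH2:3]`

One class holds both reactions shown: taken from left to right as drawn, either one is a [2+2] cycloreversion of a beta-lactone to a ketene and a carbonyl compound.

One group separates the two: on C8, the acetoxymethyl member carries an acetoxymethyl group and the 4-(methoxycarbonyl)phenyl member carries a 4-(methoxycarbonyl)phenyl group. Each left-hand side is one molecule, a beta-lactone with a ring of four atoms: three carbons and one oxygen. Ring atoms in order: C3, C7, O5, C8, with C8 bonded to C3. C7 is the lactone carbonyl carbon, C3 is a methylene carbon, and C8 holds a trifluoromethyl group plus the varied group. Each right-hand side is two molecules. One is ketene, the same in both members, built from C3, C7 and the carbonyl oxygen on C7. The other is a trifluoromethyl ketone, with C8 as its carbonyl carbon and O5 as its carbonyl oxygen. Bond changes, identical for both members: C3-C8 breaks and O5-C7 breaks, so the ring is gone; C3-C7 rises to a double bond, and C8-O5 rises to a double bond. The varied group is bonded directly to C8 on both sides, so it sits on an atom whose bonds change. In the acetoxymethyl member, a methylene carbon is the attached atom, and the acetate part lies further off. In the 4-(methoxycarbonyl)phenyl member, a benzene ring carbon is the attached atom, and the methoxycarbonyl group lies further off, para to it.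

The four reaction energies are computed at B3LYP-D3(BJ)/def2-SVP for the gas phase; one definition serves both members: right-hand side less left-hand side, taken between the separate, relaxed molecules of the two sides; the four numbers rest on the structures optimised at B3LYP-D3(BJ)/def2-SVP, on which the harmonic frequencies are computed at the same level; lower means more negative or less positive, and a lower member is named only where the two differ by more than 1.0 kcal/mol; each free energy is that of ideal gases at 1 atm and 298.15 K; both reactions split one molecule into two; the entropy gained with the new free motion enters only the free energy, with a minus sign.

For the reaction energy in electronic energy the calculation returns 36.4 kcal/mol for the acetoxymethyl member and 31.3 kcal/mol for the 4-(methoxycarbonyl)phenyl member; the difference comes to 5.1 kcal/mol, and the lower value belongs to the 4-(methoxycarbonyl)phenyl member.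

The reaction energies in free energy are 18.5 kcal/mol (the acetoxymethyl member) and 14.1 kcal/mol (the 4-(methoxycarbonyl)phenyl member); the 4-(methoxycarbonyl)phenyl member's reaction energy is the lower of the two, by 4.4 kcal/mol.

Subtracting the acetoxymethyl member's reaction energy from the 4-(methoxycarbonyl)phenyl member's gives the energy of a formal exchange: the 4-(methoxycarbonyl)phenyl member's reaction forwards, the acetoxymethyl member's backwards.

As the kind of energy changes, the acetoxymethyl member's reaction energy shifts by -17.9 kcal/mol, the 4-(methoxycarbonyl)phenyl member's by -17.2 kcal/mol; with its sign, the difference is -5.1 kcal/mol before and -4.4 kcal/mol after the change, 0.7 kcal/mol apart.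

For this class the count runs over 170 pairs, which draw on 138 reactions: 0.6 kcal/mol is the median size of a difference's change, 17.6 kcal/mol that of a reaction energy's shift; in eight pairs out of ten the change is 1.1 kcal/mol or less; a lower member can be named in electronic energy in 136 pairs: in free energy the same member is lower in 124, the other in none, and the call is too close in 12; this pair is part of that count.

Looking ahead to the next pair of this class, take the difference as it stands in electronic energy and use that value in free energy: eight pairs out of ten stay within 1.1 kcal/mol; of the 136 ranked pairs the ranking survives in 124; for a single reaction energy the median shift is 17.6 kcal/mol, two times the difference's 0.6 kcal/mol or more; agreement between the two settings is counted; the accuracy of the harmonic treatment is a separate matter.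

Carried over unchanged, this pair's difference would be off by 0.7 kcal/mol, within the 1.1 kcal/mol allowed; the 4-(methoxycarbonyl)phenyl member stays the lower member, in electronic energy and in free energy.

How often such an estimate holds was counted on some computed cases of the class; for further cases it may hold less often.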